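On seeing `C[C:1]12N[C:9]1(N)[CH:8]=[N:7]2` beside `C[c:1]1[nH][c:9](N)[cH:8][n:7]1`, the forecaster thought of a bicycle that opens into one ring. As drawn, C1 and C9 are the two carbons shared by a three-membered ring and a four-membered ring. C1 bears the methyl group and C9 the amino group. The bond that joins them, C9-C1, breaks, and what remains is a five-membered ring.

How would somebody with nothing but these drawings get to a barrier? The forecaster reasoned that opening two small fused rings into a delocalised five-membered ring should release a great deal of energy. It reasoned that a step with such a driving force should have a transition state that looks like the reactant, so the position was guessed as early. The forecaster argued that the opening of a fusion bond next to a double bond would still cost something, because the bond would have to stretch a good way ahead of any help from the new delocalisation. The forecaster thought that the lone pair of the ring nitrogen and the amino group on C9 would support the two carbons as they part, and that the methyl group on C1 would add a weaker support. The forecaster concluded that these groups should bring the barrier down to one that is easily crossed. For the parting bond it expected a distance beyond that of a single bond but short of the separation in the product.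

What has to be known first is whether the opening really happens in a single pass. In the calculation, the path runs in one stage, and the saddle point carries a single imaginary frequency of 603i cm-1.

How long is the fusion bond to begin with, and how long at the top? The optimised structures have a C9-C1 distance of 1.48 Å at the reactant end of the path and a C9-C1 distance of 1.84 Å at the transition state. On this length, the forecast of 1.98 Å for C9-C1 came out 0.14 Å too long, which counts as a hit.

A distance alone does not tell how much bonding is left, and for that a definition is needed: charges are IAO charges and bond orders are Wiberg bond orders in the IAO basis, at B3LYP-D3(BJ)/def2-SVP. The saddle point shows a bond order of 0.45 for C9-C1 at the transition state. Around the ring it shows a bond order of 0.96 for C9-C8, a bond order of 1.68 for C8-N7 and a bond order of 1.19 for C1-N7.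

Do the two carbons stay alike while they part? The charges start with C9 with a charge of 0.16 e at the reactant end of the path and C1 with a charge of 0.18 e. At the top stand C9 with a charge of 0.28 e at the transition state and C1 with a charge of 0.04 e.

Where on the way from reactant to product does the saddle point lie? Counted on the parting bond, C9-C1 stands at 56% of its change in bond order. The blind forecast that the transition state would be early does not hold: the saddle point is central.

Now the energies, and with them the convention has to be fixed: what follows is electronic energy at ωB97M-V/def2-TZVP on geometries from B3LYP-D3(BJ)/def2-SVP in the gas phase wherever nothing else is named, with each barrier counted from the minimum at the reactant end of the path. What does the opening give back? The computed answer is a reaction energy in electronic energy between the minima at the two ends of the path at ωB97M-V/def2-TZVP//B3LYP-D3(BJ)/def2-SVP in the gas phase that comes to -77.9 kcal/mol.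

How high is the climb that comes ahead of this release? The calculation finds a 31.4 kcal/mol barrier in electronic energy above the minimum at the reactant end of the path at ωB97M-V/def2-TZVP//B3LYP-D3(BJ)/def2-SVP in the gas phase. Set against this number, the blind forecast of 17.0 kcal/mol for the barrier in electronic energy above the minimum at the reactant end of the path at ωB97M-V/def2-TZVP//B3LYP-D3(BJ)/def2-SVP in the gas phase came out 14.4 kcal/mol too low.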